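Which bonds have to be made and broken in `C[S@:6]([CH2:9][CH3:8])=[N:7]S(=O)(=O)CC#N>>[CH2:8]=[CH2:9].C[S:6][NH:7]S(=O)(=O)CC#N`? As drawn, from left to right, this step is a syn elimination of a sulfilimine over five centres, the nitrogen taking the beta hydrogen, giving an alkene and a sulfenamide. Read the labels with me: H8-N7 forms, H8-C8 breaks and C9-S6 breaks. What are you looking at on the left? The reactant is a single molecule, and its sulfur, S6, is drawn as a stereocentre. S6 carries a methyl group, an ethyl group and a double bond to N7. Now look at that ethyl group: C9 is its methylene carbon, attached to S6, and C8 is its methyl carbon, which holds H8. And what does N7 carry? It has no hydrogen in the reactant; its other bond goes to the sulfur of a sulfonyl group, and that sulfonyl sulfur bears a cyanomethyl group. What do you get on the right? C8 and C9 come off as the alkene `[CH2:8]=[CH2:9]`, in which C8-C9 rises to a double bond. The other product is `C[S:6][NH:7]S(=O)(=O)CC#N`: S6 now bears the methyl group and a single bond to N7, and N7 bears the former H8 and the sulfonyl group. Counted from the reactant at its lowest located minimum: electronic energies, gas phase, geometries from B3LYP-D3(BJ)/def2-SVP throughout. 23.7 kcal/mol at B3LYP-D3(BJ)/def2-SVP, 35.8 kcal/mol at ωB97M-V/def2-TZVP: this step's barrier moves by +12.1 kcal/mol between the two. The 95 steps of its class computed alike show +11.3 kcal/mol in the median for that change, eight of ten between +9.9 kcal/mol and +12.2 kcal/mol: this step lies inside that span. For a next step of this class computed alike, add the class's median to its barrier at B3LYP-D3(BJ)/def2-SVP and allow 1.4 kcal/mol either way for the barrier at ωB97M-V/def2-TZVP: eight of ten or more of the steps counted came within the allowance. Before anything is added, this step's two barriers stand 12.1 kcal/mol apart; adding the median gives 35.0 kcal/mol and leaves 0.8 kcal/mol: within the allowance. This step is itself among the 95 steps counted.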